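The forecaster reasoned from `CC(C)/[CH:1]=[CH:8]/[C:3](C)(C)[O:6][C:2]#[N:5]>>CC(C)[C@H:1]([CH:8]=[C:3](C)C)[N:5]=[C:2]=[O:6]` that stretching O6-C3 should cost little on a carbon as substituted as C3. The step drawn here, read from left to right, is a [3,3]-sigmatropic rearrangement of an allylic cyanate or thiocyanate to an isocyanate or isothiocyanate. As drawn, C3 carries two methyl groups and is joined to O6, and O6 is joined to C2, which is tied to the nitrogen N5 by a triple bond. At the other end of the chain stands C1, which bears an isopropyl group and is double-bonded to C8, and C8 is joined to C3. The six atoms N5, C2, O6, C3, C8 and C1 are those that form the ring of the transition state. Two bonds change outright: N5-C1 forms and O6-C3 breaks. In the same step, C3-C8 rises to a double bond, C8-C1 drops to a single bond, C2-O6 rises to a double bond, and N5-C2 drops from a triple to a double bond. On the right, C1 bears the isopropyl group, a hydrogen, C8 and N5, while C3 keeps its two methyl groups.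

The forecaster reasoned that the positive character developing at C3 would be well stabilized. It argued that the new double bond between C8 and C3 would end up trisubstituted and more stable than the disubstituted one before it. The forecaster judged that the cumulated chain of the isocyanate would be far more stable than the oxygen-bound nitrile. It concluded that the step should run strongly downhill. From that driving force the forecaster inferred that the transition state would be early and would resemble the reactant. The carbon-oxygen bond would then be stretched only moderately, and the nitrogen-carbon bond would still be long. The tertiary centre C3 was thought to push the geometry toward a somewhat dissociative shape. Bond breaking was expected to run ahead of bond making. The tertiary carbon and the branched alkyl group on C1 were expected to bring the barrier down.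

The calculation locates a transition state with a single imaginary frequency of 186i cm-1. The path runs in one stage. The energies of the two ends and of the top of the path are the next question. The level is M06-2X/def2-TZVP//B3LYP-D3(BJ)/def2-SVP in the gas phase, the energies are given in free energy (harmonic, 1 M) and a barrier is counted from the minimum at the reactant end of the path, unless something else is named. Between the two ends, the calculation yields a reaction energy that comes to -22.6 kcal/mol between the minima at the two ends of the path, in free energy (harmonic, 1 M) at M06-2X/def2-TZVP//B3LYP-D3(BJ)/def2-SVP in the gas phase. For the climb to the transition state, it gives a barrier that comes to 16.9 kcal/mol above the minimum at the reactant end of the path, in free energy (harmonic, 1 M) at M06-2X/def2-TZVP//B3LYP-D3(BJ)/def2-SVP in the gas phase. The blind forecast of 19.0 kcal/mol for the barrier in free energy (harmonic, 1 M) above the minimum at the reactant end of the path at M06-2X/def2-TZVP//B3LYP-D3(BJ)/def2-SVP in the gas phase turned out 2.1 kcal/mol too high.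

The geometry comes next, starting with the bond that breaks. The reactant has O6-C3 measuring 1.52 Å at the reactant end of the path. Next comes O6-C3 measuring 2.14 Å at the transition state. The forecast of 1.95 Å for O6-C3 turned out 0.19 Å too short. On the side of the bond that forms, the path finishes with N5-C1 measuring 1.45 Å at the product end of the path. The gap still to be closed is N5-C1 measuring 2.57 Å at the transition state. The forecast of 2.35 Å for N5-C1 turned out 0.22 Å too short.

Charges and bond orders describe the same structure in another way. The charges are IAO charges and the bond orders are of Wiberg's kind, in the IAO basis, at B3LYP-D3(BJ)/def2-SVP. For the oxygen, the calculation sets O6 with a charge of -0.32 e at the reactant end of the path beside O6 with a charge of -0.43 e at the transition state. The same pairing for the nitrogen places N5 with a charge of -0.34 e at the reactant end of the path beside N5 with a charge of -0.45 e at the transition state. The two bonds that change outright show a bond order of 0.14 for N5-C1 and a bond order of 0.25 for O6-C3. Within the cyanate unit, the optimised structure has a bond order of 1.52 for C2-O6 and a bond order of 2.40 for N5-C2. The carbon chain on the other side of the ring carries a bond order of 1.34 for C3-C8 and a bond order of 1.57 for C8-C1.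

The question of how far the step has come at its top remains. N5-C1 stands at 14% of its change in bond order, and O6-C3 stands at 68% of its change in bond order. On average the two forming and breaking bonds stand at 41% of their change in bond order. Of the stretching of the two forming and breaking bonds in the imaginary mode, O6-C3 makes up 57%. At the transition state, N5-C1 is less advanced than O6-C3. The blind forecast that the transition state would be early does not hold: the transition state is central.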